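What barrier does the ring opening `C[C@:5]1(Cl)[CH:8]=[CH:9][O:6]1>>C/[C:5](Cl)=[CH:8]\[CH:9]=[O:6]` have, and how far does that barrier depend on what surrounds the molecule?

O6-C5 breaks, and it is the one bond lost outright; no new bond forms between atoms that were apart in the reactant. The other three changes are changes of order at bonds already present: O6-C9 rises to a double bond, C8-C5 rises to a double bond, and C9-C8 drops to a single bond.

The reactant as drawn is a four-membered ring of three carbons and one oxygen. C5 is its saturated carbon: it carries a methyl group and a chlorine atom and is bonded to O6 and C8. C8 and C9 each carry one hydrogen and share the double bond of the ring, and C9 is also bonded to O6, so the oxygen bridges C9 and C5.

Two curved arrows describe the whole change on these structures. One carries the electron pair of O6-C5 into C8-C5, and the other carries the second pair of C9-C8 into O6-C9. The methyl group, the chlorine atom and the two hydrogens each stay on their carbon. What comes out is an open chain, with C5 doubly bonded to C8 and C9 doubly bonded to O6: an aldehyde whose other end bears the methyl group and the chlorine atom. C5 is a stereocentre in the reactant as drawn; in the product it is a doubly bonded carbon, and that stereocentre is gone.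

The structures give the bonds and the arrows. A height for the barrier has to come from the calculation.

Energies are electronic, at B3LYP-D3(BJ)/def2-SVP; the barrier is counted from the minimum at the reactant end of the path; each number in a solvent rests on single points at the gas-phase geometries and is set against the gas phase; 0.5 kcal/mol or less counts as about the same. For this ring opening the calculation finds a barrier of 20.2 kcal/mol in the gas phase. The step in question is the opening of the ring at O6-C5, from the reactant to the open chain. For acetonitrile, the conductor-like model lowers the barrier by 0.4 kcal/mol; SMD leaves it unchanged to the tenth of a kcal/mol: both count as about the same as in the gas phase. For toluene, the conductor-like model lowers the barrier by 0.2 kcal/mol; SMD leaves it unchanged to the tenth of a kcal/mol: both count as about the same as in the gas phase. Between the two solvents in the conductor-like model the barrier differs by 0.2 kcal/mol, which counts as about the same. The charges are IAO charges. The labelled atoms are C5, C8, C9 and O6, and the bonds that change at them are O6-C5, which breaks, O6-C9 and C8-C5, which rise to double bonds, and C9-C8, which drops to a single bond. At the transition state the labelled atoms bear 0.18 e more charge, signs aside, than at the reactant end of the path. Take 100 steps computed alike whose labelled atoms bear over 0.10 e more charge, signs aside, at the transition state: acetonitrile in the conductor-like model lowers the barrier in 64 of them, leaves it about the same in 21 and raises it in 15; this step is among the 21 with about the same barrier; in SMD acetonitrile leaves this step's barrier about the same.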